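The ring of atoms in which the bonds change is the place to start, and the reaction as drawn supplies its members: `CC(C)[C:5]#[N+:2][O-:7].C[C:8](Br)=[CH2:9]>>CC(C)[C:5]1=[N:2][O:7][C@:8](C)(Br)[CH2:9]1`. At the transition state the reacting atoms form a ring of five atoms: C5, N2 and O7 from one partner, C8 and C9 from the other.

What does each partner bring to that ring? In `CC(C)[C:5]#[N+:2][O-:7]` an isopropyl group stands on C5, a triple bond joins C5 to N2, and a single bond joins N2, with its formal positive charge, to O7, with its formal negative charge. C5 and O7 are the two ends of this chain of three atoms. In `[CH2:9]=[C:8](C)Br` a double bond joins C8 to C9; C8 carries a methyl group and a bromine atom, and C9 is a methylene end.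

Which end meets which? As drawn, C5 meets the methylene end C9, and O7 meets C8, the carbon with the methyl group and the bromine atom. Two bonds form in the same step: C5-C9 and O7-C8.

What becomes of the multiple bonds? C5-N2 drops to a double bond, and C9-C8 drops to a single bond. No atom leaves either partner: the bromine atom stays on C8 and the isopropyl group stays on C5.

What does the product look like? In `CC(C)[C:5]1=[N:2][O:7][C@:8](C)(Br)[CH2:9]1` a five-membered ring holds C5, N2, O7, C8 and C9. A double bond joins C5 to N2, O7 links N2 to C8, and the methylene carbon C9 links C8 to C5. C8 now bears four different neighbours: O7, C9, the methyl group and the bromine atom.

How high is the barrier on the way to that ring?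

Each number in a solvent rests on single points at the gas-phase geometries, in electronic energy at B3LYP-D3(BJ)/def2-SVP, and is set against the gas phase; the barrier is counted from the complex of the two partners; up to 0.5 kcal/mol counts as about the same. The calculation finds a barrier of 17.1 kcal/mol in the gas phase for the closure of the ring. In acetonitrile the conductor-like model lowers the barrier by 0.2 kcal/mol and SMD lowers it by 0.8 kcal/mol: the first counts as about the same as in the gas phase. In toluene the conductor-like model lowers the barrier by 0.1 kcal/mol and SMD lowers it by 0.4 kcal/mol: both count as about the same as in the gas phase. In the conductor-like model the barrier comes out about the same in acetonitrile and in toluene: 0.1 kcal/mol apart.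

By charge is meant the IAO charge. The labelled atoms are C5, N2, O7, C8 and C9, the five atoms of the ring as drawn, and at them C5-C9 and O7-C8 form, C5-N2 drops to a double bond and C9-C8 drops to a single bond. Signs aside, the labelled atoms bear 0.14 e less charge at the transition state than at the reactant end of the path. In every 100 steps computed alike whose labelled atoms bear over 0.10 e less charge, signs aside, at the transition state, acetonitrile in the conductor-like model lowers the barrier in 31, raises it in 31 and leaves it about the same in 38: this step belongs to the 38 with about the same barrier; in SMD acetonitrile lowers this step's barrier.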